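What can `[H]/N=C(/C)N` and `CCC` do to each other, and how high do the barriers come out?

Let us lay out the fork: two channels from the same two reactants. Label the reacting atoms of the smaller picture first. In `[H]/N=[C:2](/C)[NH2:5]`, C2 is bonded to a methyl group, to an imine nitrogen and to the amino nitrogen N5. In `C[CH2:4]C`, C4 is the central carbon of the hydrocarbon and H4 is one of its hydrogens.

Channel 1 is drawn as `[H]/N=[C:2](/C)[NH2:5].C[CH2:4]C>>[H]/N=[C:2](/C)[CH:4](C)C.[NH3:5]`. Here C4-C2 forms, H4-N5 forms, C4-H4 breaks and C2-N5 breaks: two bonds form and two break. The product side holds `[H]/N=[C:2](/C)[CH:4](C)C` and `[NH3:5]`. In the first of these, C2 is bonded to C4 in place of N5, and the second carries N5 with the former H4 as its new hydrogen. At the transition state the reacting atoms C2, N5, H4 and C4 form a ring of four atoms.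

Channel 2 is drawn as `[H]/N=[C:2](/C)[NH2:5].C[CH2:4][CH3:1]>>C[CH:4]=[CH2:1].[NH3:5].[H]/N=[CH:2]/C`. A further hydrogen now takes part, H1 on the end carbon C1. Here H4-C2 forms and H1-N5 forms, while C4-H4, C1-H1 and C2-N5 break: two bonds form and three break. C4-C1 rises to a double bond. The product side holds three molecules: `[H]/N=C/C`, `C=CC` and `N`. At the transition state the reacting atoms form a ring of six atoms.

Both channels break C4-H4 and C2-N5, and in both N5 receives a hydrogen. They part over what C2 is bonded to in the product: C4 in channel 1, the former H4 in channel 2. Three questions are open. How far has each changing bond come at each saddle point? How high is each barrier? And what at these saddle points goes with the barrier?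

A word on the measure for the first question: bond orders are Wiberg bond orders in the IAO basis, at B3LYP-D3(BJ)/def2-SVP on the data set's geometries. Each share below describes the one picture at the saddle point, set against the reactant and the product.

Take channel 1 and the two bonds to H4: C4-H4 has made 81% of its change in bond order at the transition state of channel 1, and H4-N5 has made 69% of its change in bond order. Now the two bonds at C2: C4-C2 has made 30% of its change in bond order, and C2-N5 has made 32% of its change in bond order. How do these stand to each other? At the transition state of channel 1, C2-N5 is less advanced than C4-H4, and at the transition state of channel 1, H4-N5 is further along than C4-C2. Within the pair at C2, at the transition state of channel 1, C2-N5 and C4-C2 are about equally far along. Over the ring, on average the four forming and breaking bonds stand at 53% of their change in bond order at the transition state of channel 1.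

Turn to channel 2 and the bonds to H4: C4-H4 has made 60% of its change in bond order at the transition state of channel 2, and H4-C2 has made 55% of its change in bond order. The bonds to H1 come next: C1-H1 has made 72% of its change in bond order, and H1-N5 has made 65% of its change in bond order. For the bond to the amino nitrogen, C2-N5 has made 31% of its change in bond order. Setting the two bonds to H4 side by side, at the transition state of channel 2, C4-H4 and H4-C2 are about equally far along. Against the bond at the amino nitrogen, C4-H4 is further along than C2-N5 at the transition state of channel 2. Over this ring, on average the several forming and breaking bonds stand at 56% of their change in bond order at the transition state of channel 2. Placing each saddle point as a whole: the transition state is central in both channels.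

Now the second question, and with it the energies, which come under one convention: barriers are counted from the separate reactants, each as the data set optimised it on its own; unless something else is named they are given in electronic energy, in the gas phase, at B3LYP-D3/TZVP. The energies are the RGD1 data set's own, at B3LYP-D3/TZVP; the set assigned each saddle point to its reaction with a trained classifier and reports no path followed from any of them at a DFT level; bond orders and charges are ours, at B3LYP-D3(BJ)/def2-SVP on the data set's geometries. In the calculation, from channel 1 to channel 2 the barrier in electronic energy at B3LYP-D3/TZVP in the gas phase (above the separate reactants, each as the data set optimised it on its own) goes up by 4.7 kcal/mol, from 85.9 kcal/mol to 90.6 kcal/mol. No winner is named among these channels: the data set holds further channels from this reactant that are not told here. Across the two sides of each channel, the reaction energy in electronic energy at B3LYP-D3/TZVP in the gas phase (between the molecules of the two sides, each as the data set optimised it on its own) on channel 2, 31.5 kcal/mol, is higher than that on channel 1, 5.9 kcal/mol.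

Back to the saddle points, one question at a time. How even is the change over the bonds within each? The synchronicity at the transition state of channel 1, 0.73, is smaller than that at the transition state of channel 2, 0.88. And what of C4-H4, the bond that breaks in both channels? The share of its change in bond order that C4-H4 has made at the transition state of channel 2, 60%, is smaller than that at the transition state of channel 1, 81%. Does the barrier go along with the share of change at C4-H4?

In this pair the lower barrier in electronic energy at B3LYP-D3/TZVP in the gas phase goes with the larger share of its change in bond order that C4-H4 has made at the transition state.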